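In `O=c1o[cH:3][cH:1][cH:6][cH:7]1.C[C:2](C)=[CH:5]C#N>>C[C:2]1(C)[C@H:7]2C(=O)O[C@H:3]([CH:1]=[CH:6]2)[C@@H:5]1C#N`, the reacting atoms of the alkene are C2, which bears two methyl groups, and C5, which bears one hydrogen and the cyano group, while the reacting atoms of the pyrone are C3, bonded to the ring oxygen, and C7, bonded to the carbonyl carbon of the ring. As drawn, from left to right, this step is a Diels-Alder reaction of a 2-pyrone with an alkene. The pyrone is a six-membered ring of five carbons and one oxygen, an unsaturated lactone in which the ring oxygen and the carbonyl carbon are neighbours. C1 and C6 complete this ring between C3 and C7, and each carries one hydrogen. Two bonds form, C7-C2 and C3-C5, and no bond of the drawing breaks. C2-C5 drops to a single bond, as do C1-C3 and C7-C6, while C6-C1 rises to a double bond. The product is a bicyclic lactone with C3 and C7 as bridgeheads, joined by three bridges of two atoms each: the carbonyl carbon with the ring oxygen, C1 with C6, and C2 with C5. C3, C5 and C7 are stereocentres in the product as drawn. By reaction energy is meant the difference between the separate, relaxed molecules of the two sides; the two levels differ in how the energy is computed, not in the structures: the geometries are those of B3LYP-D3(BJ)/def2-SVP; the comparison is of electronic energies in the gas phase. This step's reaction energy reads -17.3 kcal/mol at B3LYP-D3(BJ)/def2-SVP and -24.2 kcal/mol at ωB97M-V/def2-TZVP; the shift is -6.9 kcal/mol. For this class (317 counted steps), shifts run from -6.4 kcal/mol to -4.2 kcal/mol in eight cases of ten, with a median of -5.2 kcal/mol; this step is among those counted and lies under that span. On a further step of the class, the estimate of the reaction energy at ωB97M-V/def2-TZVP is the value at B3LYP-D3(BJ)/def2-SVP less 5.2 kcal/mol; 1.2 kcal/mol is the margin, that span's farthest reach from its median; the margin is on the shift between the two levels alone, not on how accurate either level is. This step by the rule: -17.3 kcal/mol less 5.2 kcal/mol comes to -22.5 kcal/mol; the calculation at ωB97M-V/def2-TZVP has -24.2 kcal/mol; the two values lie 1.7 kcal/mol apart, outside the margin.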